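Azide plus alkene, two ways to pair the ends; notes to self. Start with the azide, `COC(=O)[N:8]=[N+:5]=[N-:4]`: N8 is the nitrogen that carries the methoxycarbonyl group, N5 is the central nitrogen with the formal plus charge, and N4 is the terminal nitrogen with the formal minus charge. The alkene, `C/[CH:7]=[CH:1]\C1OCCO1`, has a methyl group on C7 and a dioxolane ring on C1, attached through the ring carbon that lies between the two oxygens. As drawn the double bond is cis, and each alkene carbon also carries one hydrogen. So all four reacting ends differ: a nitrogen next to a carbonyl carbon, a terminal nitrogen, a carbon next to a methyl carbon, and a carbon next to the dioxolane.

The two ends of the azide must each find a partner on the alkene, and there are two ways to pair them. Path 1 is `COC(=O)[N:8]=[N+:5]=[N-:4].C/[CH:7]=[CH:1]\C1OCCO1>>COC(=O)[N:8]1[N:5]=[N:4][C@@H:1](C2OCCO2)[C@H:7]1C`: N8-C7 forms and N4-C1 forms. Path 2 is `COC(=O)[N:8]=[N+:5]=[N-:4].C/[CH:7]=[CH:1]\C1OCCO1>>COC(=O)[N:8]1[N:5]=[N:4][C@@H:7](C)[C@H:1]1C1OCCO1`: N8-C1 forms and N4-C7 forms. Each product contains a ring of five atoms, made up of N8, N5, N4, C1 and C7, with N5 and N4 joined by a double bond. On either path C7-C1 drops to a single bond and N8-N5 drops to a single bond. The fork lies in the pairing alone: path 1 puts the dioxolane-bearing carbon on N4 and the methyl-bearing carbon on N8, and path 2 does the reverse.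

The forecaster reasoned that the methyl group and the dioxolane group would pull the alkene in opposite directions. It reasoned that neither group would conjugate with the double bond, and it judged that the electronic bias would largely cancel. The forecaster argued that the size of the groups near N8 would then decide the matter. On path 2 the dioxolane-bearing carbon would have to bond to N8 beside the methoxycarbonyl group. The ester oxygens would then be forced near the dioxolane oxygens, which should add lone-pair repulsion. On path 1 the small methyl group would sit next to N8, and the dioxolane-bearing carbon would bond to the open terminal N4. The forecaster expected that path 1 would have the lower barrier.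

Energies are given in electronic energy at ωB97M-V/def2-TZVP//B3LYP-D3(BJ)/def2-SVP in the gas phase and a barrier is counted from the separated molecules, unless something else is named. The blind forecast that path 1 would have the lower barrier does not hold: the barrier in electronic energy above the separated molecules at ωB97M-V/def2-TZVP//B3LYP-D3(BJ)/def2-SVP in the gas phase on path 2, 19.3 kcal/mol, and that on path 1, 19.2 kcal/mol, are about the same.

Next question: how far has each new bond come at the two saddle points? At the transition state of each path the reacting atoms form a ring of five atoms. By bond order is meant the Wiberg bond order in the IAO basis, by charge the IAO charge, at B3LYP-D3(BJ)/def2-SVP. On path 1, N8-C7 has made 29% of its change in bond order at the transition state of path 1, and N4-C1 has made 35% of its change in bond order. On path 2, N8-C1 has made 31% of its change in bond order at the transition state of path 2, and N4-C7 has made 37% of its change in bond order. The transition state is early in both paths.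

Back to the heights, with the gap written out. The barrier in electronic energy above the separated molecules at ωB97M-V/def2-TZVP//B3LYP-D3(BJ)/def2-SVP in the gas phase of path 1 and that of path 2 lie 0.1 kcal/mol apart, which counts as about the same. Path 1 and path 2 lie too close to name a winner.

Where can the two transition states be told apart? Start with the azide end. The two paths are about the same in the charge on N8 and the charge on N4, all at the transition state. The alkene carbons are the next place to look. Keep the pairing in mind: on path 1 C1 is bonding to N4 and C7 to N8, and on path 2 C1 is bonding to N8 and C7 to N4. Path 1 shows C1 with a charge of -0.17 e at the transition state of path 1 and C7 with a charge of -0.05 e. Path 2 shows C1 with a charge of -0.10 e at the transition state of path 2 and C7 with a charge of -0.11 e.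

Now the products, the two rings with methyl and dioxolane swapped. The reaction energy in electronic energy between the separate, relaxed molecules of the two sides at ωB97M-V/def2-TZVP//B3LYP-D3(BJ)/def2-SVP in the gas phase on path 2, -33.8 kcal/mol, and that on path 1, -34.2 kcal/mol, are about the same. Finally, the barrier in electronic energy above the separated molecules at B3LYP-D3(BJ)/def2-SVP in the gas phase on path 2, 10.8 kcal/mol, and that on path 1, 10.8 kcal/mol, are about the same.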